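Question: what does "the barrier" mean for the ring closure of `[CH2:5]=[CH:7]/[CH:3]=[CH:2]\[C:1](=[O:8])c1cccc([N+](=O)[O-])c1` to `O=[N+]([O-])c1cccc(C2=CC=CCO2)c1`, and how does its value depend on the kind of energy and on the starting point of the count?

Read the structures as drawn. C1 is the ketone carbon: it carries the oxygen O8, a phenyl ring with a nitro group in the meta position, and the chain that runs through C2, C3 and C7 to the methylene end C5. The double bond between C2 and C3 is drawn cis. In the product C5-O8 is a new bond, so a six-membered ring with one oxygen closes. Around that ring C1-O8 drops to a single bond, C2-C1 rises to a double bond, C3-C2 drops to a single bond, C7-C3 rises to a double bond, and C5-C7 drops to a single bond.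

The forecaster reasoned that the cis double bond should put C5 within reach of O8, so that no isomerisation would be needed beforehand. It reasoned that the nitro group would make the oxygen a somewhat poorer partner for C5, and it expected only a slight increase of the barrier from this. For the energy balance, the forecaster argued that a new sigma bond would be gained at the price of the open chain's conjugation, and it expected the ring to lie mildly below the open form.

Now an energy is needed, and with it a convention: what follows is electronic energy at ωB97M-V/def2-TZVP on geometries from B3LYP-D3(BJ)/def2-SVP in the gas phase wherever nothing else is named, with each barrier counted from the reactant at its lowest located minimum. In that convention the saddle point stands at a barrier of 22.4 kcal/mol in electronic energy above the reactant at its lowest located minimum at ωB97M-V/def2-TZVP//B3LYP-D3(BJ)/def2-SVP in the gas phase. The blind forecast of 23.0 kcal/mol for the barrier in electronic energy above the reactant at its lowest located minimum at ωB97M-V/def2-TZVP//B3LYP-D3(BJ)/def2-SVP in the gas phase lies 0.6 kcal/mol over the calculated value and counts as a hit.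

Next, the kind of energy. With zero-point energy added, the calculation finds a barrier of 22.1 kcal/mol in electronic energy with zero-point energy above the reactant at its lowest located minimum at ωB97M-V/def2-TZVP//B3LYP-D3(BJ)/def2-SVP in the gas phase. The enthalpy version is a barrier of 21.4 kcal/mol in enthalpy above the reactant at its lowest located minimum at ωB97M-V/def2-TZVP//B3LYP-D3(BJ)/def2-SVP in the gas phase. With the harmonic entropy included, the result is a barrier of 23.5 kcal/mol in free energy (harmonic, 1 atm) above the reactant at its lowest located minimum at ωB97M-V/def2-TZVP//B3LYP-D3(BJ)/def2-SVP in the gas phase. In the treatment of low modes after Grimme, the entropy of each vibration lies between that of a harmonic oscillator and that of a free rotor, the closer to the rotor the softer the vibration, while zero-point energy and enthalpy stay harmonic. Treated this way, the step has a barrier of 23.1 kcal/mol in free energy (low modes after Grimme, 1 atm) above the reactant at its lowest located minimum at ωB97M-V/def2-TZVP//B3LYP-D3(BJ)/def2-SVP in the gas phase. At the other standard state the same treatment yields a barrier of 23.1 kcal/mol in free energy (low modes after Grimme, 1 M) above the reactant at its lowest located minimum at ωB97M-V/def2-TZVP//B3LYP-D3(BJ)/def2-SVP in the gas phase.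

Then the starting point of the count. The path from the saddle point back toward the open chain ends in a minimum of its own, and from there the climb is a barrier of 16.9 kcal/mol in electronic energy above the minimum at the reactant end of the path at ωB97M-V/def2-TZVP//B3LYP-D3(BJ)/def2-SVP in the gas phase.

As for the balance between the two sides, the blind forecast of -6.0 kcal/mol for the reaction energy in electronic energy between the separate, relaxed molecules of the two sides at ωB97M-V/def2-TZVP//B3LYP-D3(BJ)/def2-SVP in the gas phase lies 2.8 kcal/mol under the calculated value.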